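I start with the forecaster's first thought on seeing the structures. Here they are: `[O:8]=[CH2:1].C=[CH:9][N:4](N)OC>>C=[CH:9][O:8][CH2:1][N:4](N)OC`. Partner A is `[CH2:1]=[O:8]`, which bears C1 and O8, and partner B is `C=[CH:9][N:4](N)OC`, which bears N4 and C9.

The forecaster pictured a vinyl group carried from nitrogen to oxygen through a four-membered arrangement. I check that against the drawing, one atom at a time. C1 carries a double bond to O8. N4 carries three groups: an amino group, a methoxy group and the vinyl group through C9. In the product, C9 is bonded to O8 and C1 is bonded to N4. So C1-N4 forms and C9-O8 forms. N4-C9 breaks. C1-O8 drops to a single bond. The reacting atoms make a ring of four: C1, O8, C9 and N4.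

Now the forecaster's reasoning on the climb. The forecaster judged a concerted exchange of this kind electronically unfavourable. It reasoned that the lone pair on N4 should bring some relief. The forecaster thought the neighbouring amino group would make that lone pair more available. It expected the formaldehyde carbon C1 to be an excellent electrophile. The forecaster argued that C9, as a vinyl carbon, would resist backside attack. It expected partial double-bond character in N4-C9 to weigh on the barrier too. The forecaster concluded that these costs would outweigh the relief.

The forecaster expected C9-O8 to be partly made but unformed at the transition state. It expected N4-C9 to be clearly stretched from its resting value. The forecaster expected bond making and bond breaking to be developed to a like degree. It thought the transition state should then lie centrally on the path.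

Now I turn to the calculation. I begin with the heights, and one convention comes along: what follows is electronic energy at ωB97M-V/def2-TZVP on geometries from B3LYP-D3(BJ)/def2-SVP in the gas phase wherever nothing else is named, with each barrier counted from the complex of the two partners. The step costs a barrier in electronic energy above the complex of the two partners at ωB97M-V/def2-TZVP//B3LYP-D3(BJ)/def2-SVP in the gas phase that comes to 49.1 kcal/mol. The blind forecast of 40.0 kcal/mol for the barrier in electronic energy above the complex of the two partners at ωB97M-V/def2-TZVP//B3LYP-D3(BJ)/def2-SVP in the gas phase was 9.1 kcal/mol too low. The path closes with a reaction energy of -12.6 kcal/mol in electronic energy between the minima at the two ends of the path at ωB97M-V/def2-TZVP//B3LYP-D3(BJ)/def2-SVP in the gas phase.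

The orbital levels come next. The calculation places the HOMO of partner A at -7.4 eV at B3LYP-D3(BJ)/def2-SVP and the LUMO of partner A at -1.3 eV at B3LYP-D3(BJ)/def2-SVP. Beside them stand the HOMO of partner B at -5.6 eV at B3LYP-D3(BJ)/def2-SVP and the LUMO of partner B at 0.4 eV at B3LYP-D3(BJ)/def2-SVP. The gap from the HOMO of partner A to the LUMO of partner B at B3LYP-D3(BJ)/def2-SVP, 7.8 eV, is larger than the gap from the HOMO of partner B to the LUMO of partner A at B3LYP-D3(BJ)/def2-SVP, 4.3 eV.

Three bonds to follow, so three sets of lengths. I take one at a time and settle each before I move on.

I begin on the oxygen side. The product end has a C9-O8 distance of 1.36 Å at the product end of the path. The transition state has a C9-O8 distance of 1.81 Å at the transition state. The forecast of 1.95 Å for C9-O8 was 0.14 Å too long, which counts as a hit.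

Then the nitrogen side of the vinyl carbon. The reactant end has an N4-C9 distance of 1.40 Å at the reactant end of the path. At the transition state the optimised structure shows an N4-C9 distance of 1.75 Å at the transition state. The forecast of 1.85 Å for N4-C9 was 0.10 Å too long, which counts as a hit.

The third bond remains. The transition state has a C1-N4 distance of 1.51 Å, and the product end has a C1-N4 distance of 1.46 Å at the product end of the path.

Now the motion at the saddle point. The computed structure has a single imaginary frequency of 575i cm-1. C9-O8 makes up 61% of the stretching of the three forming and breaking bonds in the imaginary mode. N4-C9 makes up 37% of the stretching of the three forming and breaking bonds in the imaginary mode, and C1-N4 makes up 2% of the stretching of the three forming and breaking bonds in the imaginary mode.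

Charges and bond orders are next, and one convention comes with them: charges are IAO charges and bond orders are Wiberg bond orders in the IAO basis, at B3LYP-D3(BJ)/def2-SVP. At O8 the path opens with a charge of -0.40 e on O8 at the reactant end of the path and reaches a charge of -0.55 e on O8 at the transition state. At C9 it opens with a charge of -0.06 e on C9 at the reactant end of the path and reaches a charge of 0.07 e on C9 at the transition state.

How far has each bond come? The bond order of C1-N4 at the transition state, 0.87, is larger than that of C9-O8, 0.49. The other two stand at a bond order of 0.60 for N4-C9 at the transition state and a bond order of 1.09 for C1-O8. I put these on a common scale. C1-N4 stands at 89% of its change in bond order. C9-O8 stands at 47% of its change in bond order, and N4-C9 stands at 45% of its change in bond order. Along the path C1-N4 changes before C9-O8, and along the path C9-O8 and N4-C9 change together. The three forming and breaking bonds have made 60% of their change in bond order on average at the transition state. The blind forecast that the transition state would be central does not hold: this is a late transition state.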